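Start with the groups that sit on the reacting atoms in this step: `C/[N:5]=[C:1](\C)[O:7][c:4]1ccc(OC(F)(F)F)cc1>>C[N:5]([C:1](C)=[O:7])[c:4]1ccc(OC(F)(F)F)cc1`. The step drawn here, read from left to right, is a Chapman rearrangement.

What do you find on the left? C1 carries a methyl group, and two heteroatoms are attached to it: N5 through a double bond and O7 through a single bond. N5 has a methyl group of its own. O7 links C1 to C4, and C4 is a carbon of a six-membered benzene ring. What else is on that ring? A trifluoromethoxy group stands para to C4, on the carbon straight across the ring, and the other four ring carbons each bear a hydrogen. So the reactant is an aryl imidate, and neither side of the reaction as drawn carries a formal charge.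

Which bonds change, then? Look at C4 and its neighbours. C4-O7 breaks and C4-N5 forms, so the ring passes from the oxygen to the nitrogen, and its trifluoromethoxy group stays para to C4. What happens along the chain between those two atoms? O7-C1 rises to a double bond, and C1-N5 drops to a single bond.

What is new on the right? You now have an amide: N5 bears three carbons, namely its methyl group, C1 and the ring carbon C4, while O7 is a carbonyl oxygen bound to C1 alone, and C1 still has its methyl group.

Both barriers are electronic energies in the gas phase, counted from the reactant at its lowest located minimum, on geometries from B3LYP-D3(BJ)/def2-SVP. The barrier of this step: 39.7 kcal/mol at B3LYP-D3(BJ)/def2-SVP; 39.5 kcal/mol at B3LYP-D3(BJ)/def2-TZVP; the move, -0.2 kcal/mol. Eight of ten of the 117 steps of its class computed alike show a move between -1.8 kcal/mol and +0.1 kcal/mol, with a median of -0.5 kcal/mol: this step lies inside that span. The class's median move, -0.5 kcal/mol, is small: what counts on a next step of this class computed alike is the allowance: the barrier at B3LYP-D3(BJ)/def2-SVP with the median added came within 1.3 kcal/mol of the barrier at B3LYP-D3(BJ)/def2-TZVP in eight of ten or more of these steps. For this step too the sum came within the allowance: 39.2 kcal/mol, 0.3 kcal/mol from its barrier at B3LYP-D3(BJ)/def2-TZVP; with nothing added the two barriers lie 0.2 kcal/mol apart; this step is itself among the 117 steps counted.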